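What changes between the two sides of `Cc1ccc([C:1]([O:8][CH2:5][CH:4]=[CH2:7])=[CH2:2])cc1>>Cc1ccc([C:1](=[O:8])[CH2:2][CH2:7][CH:4]=[CH2:5])cc1`?

The bond to make is C2-C7, and the bond to break is O8-C5. The step drawn here, read from left to right, is a Claisen-type [3,3]-sigmatropic rearrangement of an allyl vinyl or allyl aryl ether, sulfide or amine. On the left stands an ether in which O8 links C1 to C5. C1 belongs to a vinyl unit, double-bonded to its methylene end C2, and it carries a benzene ring with a methyl group at the ring position opposite C1. C5 is the oxygen-bound methylene of an allyl group; it is joined to C4, which bears one hydrogen and is double-bonded to C7, the methylene end of that group. On the right stands an aryl ketone, with C1 as its carbonyl carbon and O8 as its carbonyl oxygen. From C1 runs an open chain of C2, C7, C4 and C5, and this chain ends in a carbon-carbon double bond between C4 and C5. C1-O8 rises to a double bond, and C5-C4 rises to a double bond. C2-C1 drops to a single bond, and C4-C7 drops to a single bond. Of the five reacting carbons, C1 alone carries a group other than hydrogen beyond the reacting atoms; C2, C4, C5 and C7 bear hydrogens there.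

Reaction energies are differences between the reactant and the product, each at its lowest located minimum; electronic energies in the gas phase are used throughout; the two levels differ in how the energy is computed, not in the structures: the geometries are those of B3LYP-D3(BJ)/def2-SVP. This step's reaction energy is -18.8 kcal/mol at M06-2X/def2-TZVP and -21.3 kcal/mol at ωB97M-V/def2-TZVP: the reaction energy shifts by -2.5 kcal/mol. Over 2,197 counted steps of this class, the median shift is -2.6 kcal/mol, with eight of ten between -3.4 kcal/mol and -1.4 kcal/mol; this step, one of those counted, lies inside that span. On a further step of the class, take 2.6 kcal/mol off the value at M06-2X/def2-TZVP, and the result estimates that step's reaction energy at ωB97M-V/def2-TZVP, with a margin of 1.2 kcal/mol, that span's farthest reach from its median; the margin tells how well the one level can stand in for the other in this class, not how accurate either is. This step by the rule: -18.8 kcal/mol less 2.6 kcal/mol comes to -21.4 kcal/mol; the calculation at ωB97M-V/def2-TZVP has -21.3 kcal/mol; the two values lie 0.1 kcal/mol apart, inside the margin.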